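`c1cc([C:8]2=[CH:5]CCC[C@H:9]2[N:6]=[N+:1]=[N-:3])co1`

A: Two bonds are at stake here: N3-C5 forms and N6-C9 breaks. The reaction as drawn is `c1cc([C:8]2=[CH:5]CCC[C@H:9]2[N:6]=[N+:1]=[N-:3])co1>>c1cc([C:8]2=[CH:9]CCC[C@@H:5]2[N:3]=[N+:1]=[N-:6])co1`.

B: Where do those atoms sit in the reactant?

A: The azide group hangs from C9 through N6, and N3 is its terminal nitrogen, with the negative formal charge. N1 is the central nitrogen, with the positive formal charge. C9 is a ring carbon bonded to C8, and C8 carries the furan ring and a double bond to C5.

B: What else changes in the drawing?

A: C9-C8 rises to a double bond and C8-C5 drops to a single bond. On the right-hand side the azide group hangs from C5 through N3, and N6 is the terminal nitrogen, now with the negative formal charge.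

B: And the carbon ring that bears the azide group?

A: It is six-membered on both sides of the arrow.

B: How is the step classed?

A: The step drawn here, read from left to right, is a [3,3]-sigmatropic shift of an allylic azide (Winstein rearrangement). The two sides of this step are mirror images of one molecule, which a drawing without stereo marks does not show: the step is degenerate.

B: On what footing do the numbers stand?

A: Barriers are counted from the minimum at the reactant end of the path; unless something else is named they are given in electronic energy, in the gas phase, at B3LYP-D3(BJ)/def2-SVP. Bond orders are Wiberg bond orders in the IAO basis.

B: Follow the path from the reactant end. What does the calculation give for N3-C5 and N6-C9 at the opening of the stretch where the bonds change?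

A: 1% into the stretch of the path in which the bonds change, the electronic energy at B3LYP-D3(BJ)/def2-SVP in the gas phase stands at 8.4 kcal/mol above the minimum at the reactant end of the path; N3-C5 is 2.74 Å long (bond order 0.03), N6-C9 is 1.55 Å long (0.85).

B: Where does the transition state lie?

A: The transition state lies at 49% of the stretch of the path in which the bonds change. The path runs in one stage.

B: And judged by the bond changes?

A: Judged by how far the bond changes have come at the transition state, 49% on average (under 40% early, over 60% late), the transition state is central; the per cent of the stretch says where it lies on the way, which is another measure.

B: How high is the transition state?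

A: The climb comes out as a barrier in electronic energy above the minimum at the reactant end of the path at B3LYP-D3(BJ)/def2-SVP in the gas phase that comes to 23.6 kcal/mol. Beside it stands a barrier in electronic energy above the minimum at the reactant end of the path at ωB97M-V/def2-TZVP//B3LYP-D3(BJ)/def2-SVP in the gas phase that comes to 26.4 kcal/mol.

B: What lengths and bond orders do N3-C5 and N6-C9 have at that place?

A: 49% into the stretch of the path in which the bonds change, the electronic energy at B3LYP-D3(BJ)/def2-SVP in the gas phase stands at 23.6 kcal/mol above the minimum at the reactant end of the path; N3-C5 is 2.18 Å long (bond order 0.31), N6-C9 is 2.16 Å long (0.33). The point at 49% of that stretch is not the path's end: its energy stands 25.3 kcal/mol above the minimum at the product end of the path. The calculation gives a -1.7 kcal/mol reaction energy in electronic energy between the minima at the two ends of the path at B3LYP-D3(BJ)/def2-SVP in the gas phase.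

B: Do N3-C5 and N6-C9 change together or one after the other?

A: Along the path N3-C5 lags behind N6-C9.

B: And at the transition state itself, which of the two has come further?

A: At the transition state, N6-C9 is further along than N3-C5.

B: Where does each bond reach the midpoint of its change?

A: N6-C9 reaches half of its change at 37% of the stretch of the path in which the bonds change, and N3-C5 reaches half of its change at 63% of that stretch.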